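`Clc1ccc(/[CH:3]=[CH:8]/[CH2:4][B:2](Cl)Cl)cc1>>Clc1ccc([C@H:3]([B:2](Cl)Cl)[CH:8]=[CH2:4])cc1`

`C[Si](C)(C)/[CH:3]=[CH:8]/[CH2:4][B:2](Cl)Cl>>C[Si](C)(C)[C@H:3]([CH:8]=[CH2:4])[B:2](Cl)Cl`

Each of the two reactions drawn here, read from left to right, is a 1,3-borotropic shift of an allylboron compound.

Single change between the two structures: the group on C3. The 4-chlorophenyl member has a benzene ring there, bonded through a ring carbon and carrying chlorine at the ring position opposite that carbon. The trimethylsilyl member has a silicon there, bonded directly to C3 and carrying three methyl groups. Everything else in the drawings is the same. Each reactant is a three-carbon chain in the order C3, C8, C4. C3 and C8 are joined by a double bond, and C4 is a methylene end bonded to B2, a boron carrying two chlorines. The reacting atoms are also the same in both reactions. B2-C3 forms and B2-C4 breaks in the same step. In the drawing, C8-C3 drops to a single bond and C4-C8 rises to a double bond. Note for later: the changed group sits right on a reacting atom, as C3 is the carbon that takes the new bond to boron. Each product has C3 bonded to hydrogen, B2, the changed group and C8, with C8 and C4 now forming a terminal vinyl group.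

A gap is called only where it is larger than 1.0 kcal/mol; electronic energy and the level B3LYP-D3(BJ)/def2-SVP hold for every barrier here; either member's barrier starts from the reactant at its lowest located minimum; one set of geometries, from the gas phase, serves both media.

In the gas phase the calculation gives 26.1 kcal/mol for the 4-chlorophenyl member and 21.2 kcal/mol for the trimethylsilyl member: the trimethylsilyl member has the lower one, by 4.9 kcal/mol.

The barriers in a conductor-like polarizable continuum model of acetonitrile are 23.2 kcal/mol for the 4-chlorophenyl member and 18.4 kcal/mol for the trimethylsilyl member; between the two lies a gap of 4.8 kcal/mol, the trimethylsilyl member being the lower.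

Between the gas phase and the conductor-like model of acetonitrile the two barriers move by -2.9 kcal/mol (the 4-chlorophenyl member) and -2.8 kcal/mol (the trimethylsilyl member); the trimethylsilyl member's barrier less the 4-chlorophenyl member's makes a gap of -4.9 kcal/mol before the change and of -4.8 kcal/mol after, a move of 0.1 kcal/mol.

Over 90 counted pairs, made of 91 reactions of this class, the same change of medium moves a barrier by 0.5 kcal/mol in the median and a pair's gap by 0.2 kcal/mol, sizes without sign; eight of ten gaps move by 0.4 kcal/mol or less; counted over the 56 pairs whose gap is called in the gas phase: the same order in the conductor-like model of acetonitrile in 54, the other order in none, too close to call in 2; the count holds this pair too.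

When a further pair of the class is taken up, what the gap is in the gas phase serves as the estimate in the conductor-like model of acetonitrile, and 0.4 kcal/mol is what eight of ten keep within; a barrier by itself moves by 0.5 kcal/mol in the median, at least twice as far as a gap (0.2 kcal/mol); none of these numbers says how accurate the continuum model is.

Worked on this pair: a move of 0.1 kcal/mol, within the 0.4 kcal/mol that eight of ten keep; the order of the two holds, with the trimethylsilyl member the lower in the gas phase as in the conductor-like model of acetonitrile.

How often such an estimate holds was counted on some computed cases of the class; for further cases it may hold less often.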